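The forecaster pictured one cyclic event on seeing the five-membered sulfone ring: the ring would give up sulfur dioxide as both carbon-sulfur bonds broke in a single concerted step, with no intermediate on the way.

The drawing fixes the bookkeeping. The reactant is `N#Cc1cccc([C:9]2=[CH:5][CH2:2][S:4](=O)(=O)[CH2:7]2)c1`. Its ring runs from C9 through C5, C2, S4 and C7 back to C9, and C9 carries the aryl ring with the cyano group in the meta position. The products are the diene `[CH2:2]=[CH:5][C:9](=[CH2:7])c1cccc(C#N)c1` and `O=[S:4]=O`. C2-S4 and C7-S4 break, C2-C5 and C9-C7 rise to double bonds, and C5-C9 drops to a single bond. C2 and C7 become the two methylene ends of the diene.

How high should such a step be? The forecaster reasoned that the barrier would be that of a pericyclic reorganisation and not of a homolysis. It reasoned that the aryl group should conjugate with the forming diene and trim the barrier slightly. The cyano group was thought to be too remote to matter.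

What should the two breaking bonds look like at the transition state? The forecaster expected both to be stretched yet unsevered. It expected the two to differ. The forecaster reasoned that delocalisation developing around C9 and its aryl group would support a looser bond at C7, and that C7-S4 would therefore be longer than C2-S4; that premise is probably mistaken, as the aryl group sits on the middle carbon of the allyl unit formed by loosening C7-S4, where it gives little stabilisation.

And where on the path should the transition state sit? The forecaster judged that stretched bonds to sulfur and an unfinished diene would place it midway between reactant and product; it concluded that the transition state would be central.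

Now the climb itself. Energies are given in electronic energy at PBE0-D3(BJ)/def2-SVP//B3LYP-D3(BJ)/def2-SVP in the gas phase, unless something else is named, and a barrier is counted from the minimum at the reactant end of the path. Along the computed path, the path has a single stage. In the calculation, the barrier in electronic energy above the minimum at the reactant end of the path in the gas phase, always with the saddle point and the minima on both sides as optimised at B3LYP-D3(BJ)/def2-SVP, comes to 19.9 kcal/mol at B3LYP-D3(BJ)/def2-SVP, 22.8 kcal/mol at B3LYP/6-31G(d), 32.4 kcal/mol at PBE0-D3(BJ)/def2-TZVP, 28.3 kcal/mol at ωB97X-D/def2-SVP and 27.2 kcal/mol at PBE0-D3(BJ)/def2-SVP. The blind forecast of 32.0 kcal/mol for the barrier in electronic energy above the minimum at the reactant end of the path at PBE0-D3(BJ)/def2-SVP//B3LYP-D3(BJ)/def2-SVP in the gas phase was 4.8 kcal/mol too high.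

What separates the two ends of the path? They stand apart by a 14.0 kcal/mol reaction energy in electronic energy between the minima at the two ends of the path at PBE0-D3(BJ)/def2-SVP//B3LYP-D3(BJ)/def2-SVP in the gas phase.

Next come the two ring bonds to sulfur. The optimised reactant has C2-S4 at 1.84 Å at the reactant end of the path and C7-S4 at 1.84 Å. The transition state has C2-S4 at 2.41 Å at the transition state. The forecast of 2.35 Å for C2-S4 was 0.06 Å too short, which counts as a hit. Across S4, the optimised structure has C7-S4 at 2.18 Å. As for this partner bond, the forecast of 2.45 Å for C7-S4 was 0.27 Å too long. C2-S4 at the transition state, 2.41 Å, is longer than C7-S4, 2.18 Å. The forecast that C7-S4 would be the longer of the two does not hold.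

How far have the bonds come at the transition state? The bond orders are of Wiberg's kind, in the IAO basis and the charges are IAO charges, at B3LYP-D3(BJ)/def2-SVP. For the two bonds to sulfur the calculation has a bond order of 0.30 for C2-S4 at the transition state and a bond order of 0.43 for C7-S4. Within the carbon chain stand a bond order of 1.43 for C2-C5, a bond order of 1.29 for C9-C7 and a bond order of 1.43 for C5-C9. The sulfur atom has a charge of 1.92 e on S4 at the reactant end of the path and a charge of 1.54 e on S4 at the transition state. The methylene carbon C2 has a charge of -0.44 e on C2 at the reactant end of the path and a charge of -0.31 e on C2 at the transition state. Its counterpart C7 has a charge of -0.45 e on C7 at the reactant end of the path and a charge of -0.35 e on C7 at the transition state. Counted as progress, C2-S4 has made 60% of its change in bond order, and C7-S4 has made 45% of its change in bond order. The two breaking bonds have made 53% of their change in bond order on average. The blind forecast that the transition state would be central holds: the saddle point is central.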